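Notes on one radical step. Groups around the reacting atoms first, in `c1(-c2cnc(c([c:6]2)N(C(=O)c2cccc(Cl)c2)C[CH:1]=[CH2:5])Cl)ccc2c(c1)sc(NC(C)=O)n2>>C(=O)(c1cc(ccc1)Cl)N1C[C@@H:1]([c:6]2c1c(ncc2-c1cc2c(cc1)nc(s2)NC(C)=O)Cl)[CH2:5]`. C6 is the radical carbon of the pyridine ring. One neighbour of C6 is the ring carbon carrying the acetamidobenzothiazolyl group, and the other is the ring carbon carrying the amide nitrogen. That nitrogen also bears the chlorobenzoyl group and the allyl chain. The ring chlorine sits on the next carbon along. C1 is the internal alkene carbon of the allyl chain, and C5 is its terminal methylene.

This is a five-membered ring closure by an aryl radical onto an allyl group.

C1-C6 forms, and C5-C1 turns into a single bond. The odd electron sits on C6 in the reactant and on C5 in the product.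

The forecaster reasoned that an aryl radical with its odd electron in an in-plane orbital should be very reactive. It expected a strongly exothermic step, with an early transition state and a long forming bond. It thought the electron-poor pyridine ring should help the attack a little. It reasoned that the amide nitrogen should hold the allyl chain close to the radical centre. The main cost was expected to be closing the ring and losing rotational freedom in the allyl chain.

Now the geometry. For the alkene bond the calculation returns a C5-C1 length of 1.32 Å at the path's start, C5-C1 at 1.35 Å in the transition state and C5-C1 at 1.48 Å at the product end of the path. The new bond comes out with C1-C6 measuring 2.29 Å at the transition state, against C1-C6 at 1.53 Å in the path's last minimum. On that distance, the blind forecast of 2.30 Å for C1-C6 at the saddle turned out 0.01 Å too long.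

Next, the energies. Energies and geometries are those of a neural network potential named OrbMol v2. Here energies are gas-phase free energy (low modes treated after Grimme, 1 atm and 298 K), measured from the path's first minimum. The step has a 3.5 kcal/mol barrier. The blind guess of 6.0 kcal/mol for the barrier came out 2.5 kcal/mol too high. For the whole step the calculation shows a -30.5 kcal/mol reaction energy between the two end minima. The barrier comes from a single starting conformer. The potential approximates ωB97M-V with def2-TZVPD.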